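`c1cncc([C:2]2=[CH:9][CH:4]=[CH:7][C@H:8]2[SiH3:6])c1`

A: The silyl group sits on C8, which also holds one hydrogen, and its ring neighbour C2 carries the pyridine ring and no hydrogen. Here is the step as drawn: `c1cncc([C:2]2=[CH:9][CH:4]=[CH:7][C@H:8]2[SiH3:6])c1>>c1cncc([C@@:2]2([SiH3:6])[CH:8]=[CH:7][CH:4]=[CH:9]2)c1`. The carbon ring has five members on both sides.

B: What kind of step is this?

A: As drawn, from left to right, this step is a [1,5]-sigmatropic shift of a silyl group around a cyclopentadiene ring.

B: Which bonds does the drawing ask to change?

A: Si6-C2 forms and Si6-C8 breaks. In the ring, C8-C7 and C9-C4 rise to double bonds, and C2-C9 and C4-C7 drop to single bonds. In the product, C2 holds both the silyl group and the pyridine ring.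

B: Silicon has to pass from C8 to the adjacent C2. How far does it stand from each carbon at the saddle point?

A: The two ends of the path carry Si6-C8 at 1.92 Å at the reactant end of the path and Si6-C2 at 1.95 Å at the product end of the path. The optimised saddle has Si6-C2 at 2.16 Å and Si6-C8 at 2.18 Å at the transition state.

B: Lengths are one measure. What else can we ask of those two bonds?

A: The charges are IAO charges and the bond orders are of Wiberg's kind, in the IAO basis, at B3LYP-D3(BJ)/def2-SVP. The saddle has a bond order of 0.42 for Si6-C2 at the transition state and a bond order of 0.41 for Si6-C8. Si6-C2 has covered 53% of the way to its product bond order, and Si6-C8 has covered 53% of the way to its product bond order.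

B: And the four ring bonds?

A: The ring shows a bond order of 1.37 for C8-C7 and a bond order of 1.47 for C9-C4. The other two ring bonds show a bond order of 1.27 for C2-C9 and a bond order of 1.42 for C4-C7.

B: Where does the saddle lie between reactant and product, and is there any stop on the way?

A: The transition state is central, and the path has a single stage.

B: What happens to the charges on silicon and on the carbon it leaves?

A: Compare Si6 with a charge of 0.65 e at the reactant end of the path and Si6 with a charge of 0.69 e at the transition state. For the carbon, compare C8 with a charge of -0.36 e at the reactant end of the path and C8 with a charge of -0.24 e at the transition state.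

B: How high is the climb?

A: Unless something else is named, an energy here is an enthalpy at ωB97M-V/def2-TZVP on geometries from B3LYP-D3(BJ)/def2-SVP in the gas phase and a barrier is counted from the reactant at its lowest located minimum. The calculation yields a barrier of 13.9 kcal/mol above the reactant at its lowest located minimum, in enthalpy at ωB97M-V/def2-TZVP//B3LYP-D3(BJ)/def2-SVP in the gas phase.

B: What happens to that number with a solvent model around the molecule?

A: The barrier, counted from the reactant at its lowest located minimum, moves by 0.2 kcal/mol on the way from the gas phase into the SMD (solvation model based on density) continuum model of acetonitrile, at B3LYP-D3(BJ)/def2-SVP, in electronic energy: the two values count as about the same.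

B: Where does the step end?

A: It ends with a reaction energy that comes to 5.4 kcal/mol between the reactant and the product, each at its lowest located minimum, in enthalpy at ωB97M-V/def2-TZVP//B3LYP-D3(BJ)/def2-SVP in the gas phase.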